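The forecaster thought of the diazo carbon on seeing `CC[C:3](C)=[N+:9]=[N-:4].c1cncc(C[C:7]#[CH:8])c1>>CC[C@:3]1(C)[N:9]=[N:4][C:7](Cc2cccnc2)=[CH:8]1`: how readily would C3 reach the terminal carbon of the alkyne? The step drawn here, read from left to right, is a 1,3-dipolar cycloaddition of a diazo compound to an alkyne. Partner A is `CC[C:3](C)=[N+:9]=[N-:4]`, which bears C3, N4 and N9, and partner B is `[CH:8]#[C:7]Cc1cccnc1`, which bears C7 and C8.

Which atoms meet, and what do they carry? In partner A, C3 bears a methyl and an ethyl group and is doubly bonded to N9, and N4 stands at the end of the chain. In partner B, the terminal carbon C8 is triply bonded to C7, and C7 carries a methylene link to a pyridine ring. The new bonds are C3-C8 and N4-C7. They close a five-membered ring of C3, N9, N4, C7 and C8, and C3-N9 drops to a single bond. The product has a double bond between the two nitrogens and another between C7 and C8.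

How high should the barrier be? The forecaster reasoned that the two alkyl groups on C3 would raise the filled frontier orbital of the dipole. It reasoned that they would also make the carbon end more nucleophilic. The forecaster judged that partner B would bring no withdrawing group to the triple bond. No strong electronic acceleration should then be available, and the forecaster guessed its figure for the barrier from there.

What should the transition state look like? The forecaster reasoned that the step should be strongly exothermic. It expected the transition state to come while both new bonds were still long, and it judged the position to be early. The forecaster expected C3-C8 to be the shorter of the two new bonds at that point, and it guessed a length for each.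

Now the energies. Unless something else is named, an energy here is an electronic energy at ωB97M-V/def2-TZVP on geometries from B3LYP-D3(BJ)/def2-SVP in the gas phase and a barrier is counted from the separated molecules. The path runs in one stage. Between the two sides of the step stands a reaction energy that comes to -62.3 kcal/mol in electronic energy between the separate, relaxed molecules of the two sides at ωB97M-V/def2-TZVP//B3LYP-D3(BJ)/def2-SVP in the gas phase. A first figure for the climb is a barrier of 7.0 kcal/mol in electronic energy above the separated molecules at B3LYP-D3(BJ)/def2-SVP in the gas phase. The calculation then arrives at a barrier of 10.2 kcal/mol in electronic energy above the separated molecules at ωB97M-V/def2-TZVP//B3LYP-D3(BJ)/def2-SVP in the gas phase. The blind forecast of 17.0 kcal/mol for the barrier in electronic energy above the separated molecules at ωB97M-V/def2-TZVP//B3LYP-D3(BJ)/def2-SVP in the gas phase turned out 6.8 kcal/mol too high.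

Next comes the geometry of the saddle point. The optimised structure has a C3-C8 distance of 2.24 Å at the transition state. The forecast of 2.25 Å for C3-C8 turned out 0.01 Å too long, which counts as a hit. For the bond from nitrogen to the inner alkyne carbon, the same structure has an N4-C7 distance of 2.39 Å. The forecast of 2.55 Å for N4-C7 turned out 0.16 Å too long. The closed ring has a C3-C8 distance of 1.50 Å at the product end of the path and an N4-C7 distance of 1.44 Å.

What does it cost the two molecules to reach that geometry? The electronic distortion energy of partner B at B3LYP-D3(BJ)/def2-SVP in the gas phase, 8.5 kcal/mol, is smaller than that of partner A, 14.8 kcal/mol. Against this cost stands an electronic interaction energy of -16.4 kcal/mol between the two distorted partners at the transition state at B3LYP-D3(BJ)/def2-SVP in the gas phase.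

And the frontier orbitals of the pair? Across the two possible pairings, the gap from the HOMO of partner A to the LUMO of partner B at B3LYP-D3(BJ)/def2-SVP, 4.4 eV, is smaller than the gap from the HOMO of partner B to the LUMO of partner A at B3LYP-D3(BJ)/def2-SVP, 5.8 eV.

The remaining question is the look of the transition state. Charges are IAO charges and bond orders are Wiberg bond orders in the IAO basis, at B3LYP-D3(BJ)/def2-SVP. The two new bonds appear in the calculation as C3-C8 with a bond order of 0.29 at the transition state and N4-C7 with a bond order of 0.22. The bonds already present in the partners appear as C3-N9 with a bond order of 1.29, C8-C7 with a bond order of 2.58 and N9-N4 with a bond order of 2.26. C3-C8 stands at 28% of its change in bond order, and N4-C7 stands at 21% of its change in bond order. The two forming bonds have made 24% of their change in bond order on average. The blind forecast that the transition state would be early holds: the transition state is early.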